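`O=[C:1]1[CH:8]=[C:9](Cl)[C@H:3]1Cl`

The carbonyl carbon C1 of the four-membered ring in `O=[C:1]1[CH:8]=[C:9](Cl)[C@H:3]1Cl` is bonded to C8, which bears one hydrogen, and to C3, which bears one hydrogen and one chlorine. C9, the remaining ring carbon, carries the second chlorine and links C8 to C3. The ring's carbon-carbon double bond lies between C8 and C9, and the carbonyl oxygen is attached to C1. The reaction as drawn is `O=[C:1]1[CH:8]=[C:9](Cl)[C@H:3]1Cl>>O=[C:1]=[CH:8]/[C:9](Cl)=[CH:3]/Cl`. The step drawn here, read from left to right, is an electrocyclic ring opening of a cyclobutenone to a vinylketene. Comparing the two drawings, C1-C3 breaks and the ring is gone. C1-C8 rises to a double bond, C9-C3 rises to a double bond, and C8-C9 drops to a single bond. In the open chain, C1 carries two double bonds, one to oxygen and one to C8, and a chlorine remains on each of C9 and C3.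

The saddle point of this step and the minima on both sides were optimised at B3LYP-D3(BJ)/def2-SVP in the gas phase. Every other level named here is a single point on those geometries. How high is the barrier to breaking C1-C3 at each level, and how far apart do the numbers lie from one level to the next? On which side of zero does the open chain lie at each level? Barriers are counted from the reactant at its lowest located minimum; unless something else is named they are given in electronic energy, in the gas phase, at B3LYP-D3(BJ)/def2-SVP.

The shifts come before the barriers, one level after another. Set against B3LYP-D3(BJ)/def2-SVP, M06-2X/def2-TZVP//B3LYP-D3(BJ)/def2-SVP raises the barrier, counted from the reactant at its lowest located minimum, by 2.7 kcal/mol, both in electronic energy in the gas phase. The remaining two levels use one density functional, each with its own basis set. Set against B3LYP-D3(BJ)/def2-SVP, ωB97X-D/6-311+G(d,p)//B3LYP-D3(BJ)/def2-SVP raises the barrier, counted from the reactant at its lowest located minimum, by 4.4 kcal/mol, both in electronic energy in the gas phase. For the final level of the pair, set against B3LYP-D3(BJ)/def2-SVP, ωB97X-D/def2-SVP//B3LYP-D3(BJ)/def2-SVP raises the barrier, counted from the reactant at its lowest located minimum, by 5.0 kcal/mol, both in electronic energy in the gas phase. Now the barriers themselves, in the same order of levels, beginning from the level of the geometries. On the geometries optimised at B3LYP-D3(BJ)/def2-SVP, the saddle point's and those of the minima on both sides, the barrier in electronic energy above the reactant at its lowest located minimum in the gas phase comes to 20.9 kcal/mol at B3LYP-D3(BJ)/def2-SVP, 23.6 kcal/mol at M06-2X/def2-TZVP, 25.3 kcal/mol at ωB97X-D/6-311+G(d,p) and 25.9 kcal/mol at ωB97X-D/def2-SVP.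

What remains is the energy of the open chain `O=C=C/C(Cl)=C/Cl` relative to the ring `O=C1C=C(Cl)[C@H]1Cl`, again level by level. The calculation gives a reaction energy of -3.7 kcal/mol in electronic energy between the separate, relaxed molecules of the two sides at B3LYP-D3(BJ)/def2-SVP in the gas phase. Next comes a reaction energy of -3.5 kcal/mol in electronic energy between the separate, relaxed molecules of the two sides at M06-2X/def2-TZVP//B3LYP-D3(BJ)/def2-SVP in the gas phase. Then stands a reaction energy of 1.1 kcal/mol in electronic energy between the separate, relaxed molecules of the two sides at ωB97X-D/6-311+G(d,p)//B3LYP-D3(BJ)/def2-SVP in the gas phase. The sequence closes with a reaction energy of 0.7 kcal/mol in electronic energy between the separate, relaxed molecules of the two sides at ωB97X-D/def2-SVP//B3LYP-D3(BJ)/def2-SVP in the gas phase.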